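On going from `[CH2:6]=[CH:1][O:3][CH2:2][C:5](=[CH2:8])c1ccoc1` to `[CH2:2]=[C:5]([CH2:8][CH2:6][CH:1]=[O:3])c1ccoc1`, the new bond C6-C8 forms between two terminal methylene carbons, and O3-C2 breaks. In the same step, C1-O3 rises to a double bond, C2-C5 rises to a double bond, C6-C1 drops to a single bond and C5-C8 drops to a single bond. With its labels, the whole change is `c1cc([C:5]([CH2:2][O:3][CH:1]=[CH2:6])=[CH2:8])co1>>c1cc([C:5](=[CH2:2])[CH2:8][CH2:6][CH:1]=[O:3])co1`.

The reactant is an ether. Its oxygen, O3, carries on one side a two-carbon unit with a double bond, in which C1 bears one hydrogen and C6 bears two. On the other side, O3 carries the methylene carbon C2, which leads to C5. C5 belongs to a second double bond, whose other end is the methylene carbon C8. The reacting atoms thus run C6, C1, O3, C2, C5, C8 in an open chain with a double bond at each end. The third substituent on C5 is a furan ring of five atoms, attached through a ring carbon that is not adjacent to the ring oxygen. That ring oxygen carries no label and is a separate atom from O3. C5 is the one reacting atom with a group other than hydrogen; C1, C2, C6 and C8 carry hydrogens alone. At the transition state the six reacting atoms form a ring, and its shape is a chair.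

The product is an aldehyde: C1 bears O3 as its carbonyl oxygen and keeps its hydrogen. From C1 the chain runs through the methylene carbons C6 and C8 to C5. C2 now stands on C5 as a terminal methylene group. The furan ring stays on C5, unchanged as drawn.

For this reaction's class there is a card, counted over 55 reactions that we computed ourselves; as drawn, each is a Claisen-type [3,3]-sigmatropic rearrangement of an allyl vinyl or allyl aryl ether, sulfide or amine, and each has a path that joins its two ends; all of them are computed here along the path that passes through a chair-shaped saddle point, and start from a 5-substituted allyl vinyl ether. Energies are electronic energies at ωB97M-V/def2-TZVP//B3LYP-D3(BJ)/def2-SVP in the gas phase; a barrier counts from the minimum at the reactant end of the path. The card's median barrier is 30.3 kcal/mol, and eight of ten of its barriers lie between 26.8 kcal/mol and 32.8 kcal/mol. How far such an estimate carries, the members show: left out in turn and given the median of the others, they are missed by 1.9 kcal/mol on the mean; for 62% of them the estimate lies within two kcal/mol. The card's estimate for this reaction, made without it, comes to 30.3 kcal/mol. The calculation gives a barrier of 31.8 kcal/mol. Among the card's barriers this one lies inside the span that holds eight of ten. The estimate is 1.5 kcal/mol too low; this miss is about as large as the card's mean error, 1.9 kcal/mol. At the saddle point, C6-C8 measures 2.24 Å to 2.38 Å in eight of ten of the card's reactions, 2.33 Å by the card's estimate and 2.32 Å in the calculation; O3-C2 measures 1.82 Å to 1.93 Å in eight of ten of the card's reactions, 1.90 Å by the card's estimate and 1.90 Å in the calculation. By how far its bonds have changed, this is a central transition state.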